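Which bonds have to be made and broken in `CO[C-:4]([CH:7]=[CH2:1])[N+:8]#[C:9]C>>CO[C:4]1=[CH:7][CH2:1][C:9](C)=[N:8]1`?

Start with C9-C1: this new bond is the one to make, and the drawing breaks none. As drawn, from left to right, this step is a 1,5-electrocyclisation of a C-vinyl nitrile ylide.

The reactant is an open chain. C4 bears the formal negative charge and a methoxy group, and it is bonded to C7 of the vinyl group and to N8. N8 bears the formal positive charge and a triple bond to C9, and C9 carries a methyl group. C1 is the methylene end of the vinyl group, and C7 has one hydrogen. The product is a five-membered ring of C4, C7, C1, C9 and N8, with no formal charge on any atom. In this ring, C7-C1 drops to a single bond and C4-C7 rises to a double bond. N8 and C9 are joined by a double bond.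

By reaction energy is meant the difference between the reactant and the product, each at its lowest located minimum; all energies are electronic energies in the gas phase; the geometries come from B3LYP-D3(BJ)/def2-SVP and stay the same at both levels. The reaction energy of this step is -45.8 kcal/mol at B3LYP-D3(BJ)/def2-SVP, -54.4 kcal/mol at ωB97M-V/def2-TZVP: a shift of -8.6 kcal/mol. In this class, with 99 steps counted, the shift has its median at -8.9 kcal/mol; -9.8 kcal/mol to -7.5 kcal/mol holds eight of ten; this step is among those counted and lies inside that span. For a further step of this class, the class's rule gives its reaction energy at ωB97M-V/def2-TZVP as the one at B3LYP-D3(BJ)/def2-SVP less 8.9 kcal/mol, with a margin of 1.4 kcal/mol, that span's farthest reach from its median; the margin tells how well the one level can stand in for the other in this class, not how accurate either is. Applied to this step, the rule turns -45.8 kcal/mol into -54.7 kcal/mol (less 8.9 kcal/mol); at ωB97M-V/def2-TZVP the calculation gives -54.4 kcal/mol; the difference, 0.3 kcal/mol, is inside the margin.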